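The forecaster thought first of a hydrogen handed from a saturated carbon to a carbonyl oxygen while a carbon-carbon bond closes a ring. Let us put the structures on the board before we go on with that reasoning. The reactant is `C(C[CH3:5])O[CH:4]=[O:7]` and the product is `C1C[CH2:5][C@H:4]([OH:7])O1`. Between the two drawings C5-C4 forms, O7-H5 forms and C5-H5 breaks. The carbonyl group of the reactant is drawn as a hydroxyl-bearing carbon in the product, and the new ring has five members.

Now the reasoning. The forecaster reasoned that the hydrogen donor is an unactivated alkyl carbon, so that nothing would stabilise the character developing at C5 as its bond to hydrogen lengthens. It reasoned that a strong bond to hydrogen and the carbonyl pi bond would both be disturbed, with only partial repayment expected from the two forming bonds. The forecaster argued that the ester oxygen next to C4 should make that carbon a poorer acceptor, which it thought would add to the cost. From all this a very costly step was expected. On the geometry, the forecaster judged the exchange of bonds to be close to balanced in energy, so that the transition state should be central. It therefore expected the carbon-carbon bond and the hydrogen transfer each to stand at an intermediate stage, with lengths guessed accordingly.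

We turn to the calculation, geometry first. At the saddle point the reacting atoms form a ring of four atoms. The calculation gives 1.99 Å for C5-C4 and 1.29 Å for O7-H5 and 1.39 Å for C5-H5 at the transition state. For reference we write beside these C5-H5 at 1.09 Å in the reactant as the data set optimised it, and then C5-C4 at 1.52 Å in the product as the data set optimised it and O7-H5 at 0.96 Å.

A word on the bookkeeping for bond orders: the charges are IAO charges and the bond orders are of Wiberg's kind, in the IAO basis, at B3LYP-D3(BJ)/def2-SVP on the data set's geometries. On how far each bond has come, the calculation says that C5-C4 has made 42% of its change in bond order at the transition state, and O7-H5 has made 33% of its change in bond order. For the breaking bond, C5-H5 has made 70% of its change in bond order. Over the set, the three forming and breaking bonds have made 48% of their change in bond order on average. The carbonyl bond shows a C4-O7 bond order of 1.17. The hydrogen in the four-atom ring carries 0.36 e on H5, beside 0.13 e on H5 in the reactant as the data set optimised it.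

Now we need energies, and the convention is this: unless something else is named, an energy here is an enthalpy at ωB97X-D3/def2-TZVP in the gas phase, and a barrier is counted from the reactant as the data set optimised it. The energies at ωB97X-D3/def2-TZVP are those of the data set of Grambow, Pattanaik and Green; the set checked that the motion of the imaginary mode fits the bonds that change and reports no path followed down from the saddle point; bond orders, charges and any energy named at B3LYP-D3(BJ)/def2-SVP are ours, on the data set's geometries. The calculation gives a barrier of 84.5 kcal/mol in enthalpy at ωB97X-D3/def2-TZVP in the gas phase (above the reactant as the data set optimised it). Between the two sides it gives a reaction energy of 8.1 kcal/mol in enthalpy at ωB97X-D3/def2-TZVP in the gas phase (between the two sides as the data set optimised them). At this level the calculation puts the step on the uphill side of the near balance that the forecaster expected. For the way back it gives a reverse barrier of 76.4 kcal/mol in enthalpy at ωB97X-D3/def2-TZVP in the gas phase (above the product as the data set optimised it).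

We go through the guesses one at a time. On the height: the blind forecast of 71.0 kcal/mol for the barrier in enthalpy at ωB97X-D3/def2-TZVP in the gas phase (above the reactant as the data set optimised it) came out 13.5 kcal/mol too low. On the carbon-carbon distance: the blind forecast of 2.05 Å for C5-C4 at the transition state came out 0.06 Å too long, which counts as a hit. On the distance from oxygen to hydrogen: the forecast of 1.30 Å for O7-H5 came out 0.01 Å too long, which counts as a hit. On the look of the saddle point: the blind forecast that the transition state would be central holds: the transition state is central.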